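`C[OH:9].[H]/N=[CH:4]\[C:8](=C)C`

Four atoms, O9, H9, C8 and C4, make up the ring in which the bonds change at the saddle point of this step: `C[OH:9].[H]/N=[CH:4]\[C:8](=C)C>>[H]/N=[CH:4]\[O:9]C.C=[CH:8]C`. The class of this step gathers steps that start from two molecules, drawn from a public data set and recomputed at one level, in each of which, as here, a carbon-hydrogen bond forms, a carbon-oxygen bond forms, a carbon-carbon bond breaks and a hydrogen-oxygen bond breaks. Of a structure only the changing bonds, and which of them have an atom in common, decide on membership; 10 non-hydrogen atoms is the largest member's size. One molecule is methanol: O9 is its hydroxyl oxygen, bearing a methyl group and H9. The other is an imine with an alkene carbon attached, a chain of nitrogen, C4 and C8 that ends in a methylene group. The nitrogen carries a hydrogen of its own and has a double bond to C4. C4 bears one hydrogen and a single bond to C8. C8 bears a methyl group and has a double bond to the methylene end. O9-H9 breaks and H9-C8 forms, with the hydrogen passing from oxygen to carbon. In the same step C8-C4 breaks and O9-C4 forms, and C4 exchanges C8 for O9 as its neighbour. Two molecules come out. One is methyl formimidate, in which C4 now bears the methoxy oxygen O9. The other is propene, in which C8 now bears the former H9. In this class two molecules meet at the saddle point; its barriers here are measured from the separated molecules, at B3LYP-D3(BJ)/def2-SVP, on that level's own geometries and harmonic frequencies, each gas ideal at 1 atm, 298.15 K. A Gibbs free energy of activation adds to the electronic barrier the changes in zero-point energy, thermal enthalpy and, times minus the temperature, entropy. This step has an electronic barrier of 71.9 kcal/mol; in free energy it stands at 78.6 kcal/mol: a correction of +6.7 kcal/mol. By itself the entropy term is +10.5 kcal/mol: two molecules that moved freely are one unit at the saddle point, and that motion is now vibration. Four in five of 66 counted steps of the class show a correction from +6.5 kcal/mol to +9.8 kcal/mol, median +7.8 kcal/mol; this step's correction lies inside that range. The rule to carry over: electronic barrier plus 7.8 kcal/mol gives the barrier in free energy, within 2.0 kcal/mol for at least four in five counted steps. Here: 79.7 kcal/mol by the sum, 78.6 kcal/mol by the calculation: 1.1 kcal/mol apart, inside the margin. This step's electronic barrier is better taken from ωB97M-V/def2-TZVP, which on the same geometries gives 81.0 kcal/mol.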